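`CS[C:6](=[S:9])[O:4][CH2:1][CH2:8]OC(C)C`

Groups at the reacting atoms, straight off the drawing: C6 carries a methylthio group besides S9 and O4, C8 carries an isopropoxy group, H8 and a second hydrogen, and C1 is a methylene carbon joined to O4 and C8, all in `CS[C:6](=[S:9])[O:4][CH2:1][CH2:8]OC(C)C>>CS[C:6]([SH:9])=[O:4].CC(C)O[CH:8]=[CH2:1]`. The step drawn here, read from left to right, is a Chugaev elimination. The left side is one molecule, a methyl xanthate: C6 is double-bonded to S9 and single-bonded to O4, O4 is joined to C1, C1 to C8, and C8 to the isopropoxy oxygen. The right side is two molecules. One is `CS[C:6](=[O:4])[SH:9]`, where C6 bears the methylthio group, O4 as a carbonyl oxygen and S9 as a thiol sulfur carrying the former H8. The other is isopropyl vinyl ether, `[CH2:1]=[CH:8]OC(C)C`, with C1 as its methylene end and C8 as the alkene carbon bearing the isopropoxy oxygen. New on the product side is H8-S9, as H8 passes from C8 to S9. C8-H8 and C1-O4 are gone. C8-C1 rises to a double bond, O4-C6 rises to a double bond, and C6-S9 drops to a single bond. At the transition state H8, S9, C6, O4, C1 and C8 form a ring of six atoms. The comparison is of electronic energies in the gas phase; both levels are run on one set of geometries, from B3LYP-D3(BJ)/def2-SVP; a reaction energy is the difference between the separate, relaxed molecules of the two sides. From B3LYP-D3(BJ)/def2-SVP to ωB97M-V/def2-TZVP this step's reaction energy goes from 8.0 kcal/mol to 5.7 kcal/mol, a shift of -2.3 kcal/mol. Within the class, over 148 counted steps, the median shift is -2.2 kcal/mol and eight of ten fall between -3.2 kcal/mol and -0.7 kcal/mol; this step is among those counted and lies inside that span. As to a further step of the class, the class's rule gives its reaction energy at ωB97M-V/def2-TZVP as the one at B3LYP-D3(BJ)/def2-SVP less 2.2 kcal/mol, usually to within 1.5 kcal/mol, that span's farthest reach from its median; it is the shift's spread that the margin measures: how near either level comes to the true value is another matter. Worked on this step, 8.0 kcal/mol less 2.2 kcal/mol makes 5.8 kcal/mol; at ωB97M-V/def2-TZVP the calculation gives 5.7 kcal/mol, 0.1 kcal/mol away, inside the margin.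

How often such an estimate holds was counted on some computed cases of the class; for further cases it may hold less often.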